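In `C[C:4](N)=[O:3].O=[CH:5][CH3:7]>>C[C:4](N)([O:3][CH:5]=O)[CH3:7]` the bonds to make are C4-C7 and C5-O3, and the bond to break is C7-C5. The steps classed with this one are steps that start from two molecules, taken from a public data set and computed anew; they share one pattern of bonds with it: a carbon-carbon bond forms, a carbon-oxygen bond forms, a carbon-carbon bond breaks and a carbon-oxygen double bond becomes a single bond. For the class it counts which bonds change and which of them share an atom, nothing else in the molecules; no member has more than 10 non-hydrogen atoms.

Get the partners straight. One is acetamide: C4 is its carbonyl carbon, bearing a methyl group, an amino group with two hydrogens, and a double bond to O3. The other is acetaldehyde: C5 is its carbonyl carbon, bearing one hydrogen, a double bond to an unlabelled oxygen, and a single bond to C7. C7 is the carbon of the aldehyde's methyl group, with three hydrogens and C5 as its one heavy neighbour. Note the swap: C7-C5 breaks and C4-C7 forms, and this methyl carbon changes owner, from C5 to C4. C5-O3 forms, and C4-O3 drops to a single bond. At the saddle point the reacting atoms C4, O3, C5 and C7 form a ring of four atoms. What's new in the product: C4 has four single bonds, to two methyl groups, the amino group and O3, and O3 now bridges C4 and C5. C5 bears its hydrogen and its double-bonded oxygen. The product is a formate ester.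

Counted from the separated molecules: electronic energies, gas phase, geometries from B3LYP-D3(BJ)/def2-SVP throughout. This step's barrier is 65.3 kcal/mol at M06-2X/def2-TZVP and 66.4 kcal/mol at ωB97M-V/def2-TZVP: it moves by +1.1 kcal/mol. The 73 steps of its class computed alike show +0.9 kcal/mol in the median for that change, eight of ten between -0.5 kcal/mol and +1.5 kcal/mol: this step lies inside that span. A median move of +0.9 kcal/mol is less than the scatter around it: the allowance counts for more than the median; what carries over to a next step computed alike is the barrier at M06-2X/def2-TZVP plus the class's median, with an allowance of 1.4 kcal/mol, as an estimate of the barrier at ωB97M-V/def2-TZVP: the sum lay that near in eight of ten or more of the steps counted. This step itself: 65.3 kcal/mol at M06-2X/def2-TZVP against 66.4 kcal/mol at ωB97M-V/def2-TZVP, 1.1 kcal/mol apart; with the median added 66.2 kcal/mol, 0.2 kcal/mol apart: within the allowance. The 73 steps counted include this step.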